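Student: Where along its path does the saddle point of `Cl[C:2]#[N+:7][O-:5].COC(=O)[C:1]1=[CH:8]C(=O)C=CC1=O>>COC(=O)[C@:1]12C(=O)C=CC(=O)[C@H:8]1[C:2](Cl)=[N:7][O:5]2` lie?

Tutor: Start with the bonds that have to be made. Two bonds form, C2-C8 and O5-C1, and each joins an atom of the small molecule on the left to a ring atom of its partner. Two drawn bonds change as well: C2-N7 drops to a double bond, and C8-C1 drops to a single bond. No bond breaks as drawn. O5 and N7 stay joined, by a bond drawn single on both sides. As drawn, from left to right, this step is a 1,3-dipolar cycloaddition of a nitrile oxide to an alkene.

Now take the molecules one at a time. In the nitrile oxide `[O-:5][N+:7]#[C:2]Cl`, the three atoms C2, N7 and O5 stand in a chain. C2 carries a chlorine atom, N7 a formal positive charge and O5 a formal negative charge.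

The partner `COC(=O)[C:1]1=[CH:8]C(=O)C=CC1=O` is a quinone: a six-membered ring with two ring carbonyl groups and two carbon-carbon double bonds. The double bond that reacts joins C1 to C8, and its two ends are different. C1 carries the methyl ester group and has no hydrogen. C8 carries one hydrogen. Each of the two atoms also has a ring carbonyl carbon as its neighbour, so both ends of this double bond sit next to a ring carbonyl group. The second double bond of the ring lies between the two carbonyl groups on the far side and stays as drawn.

The product is `COC(=O)[C@@:1]12[O:5][N:7]=[C:2](Cl)[C@@H:8]1C(=O)C=CC2=O`, and its formal charges are gone. O5 sits on the ester-bearing carbon C1, while C2 sits on the hydrogen-bearing carbon C8. C2 keeps its chlorine atom and has a double bond to N7. C1 now carries the ester group, O5, a ring carbonyl carbon and C8. C8 keeps its hydrogen. The old ring survives with both carbonyl groups, and it shares C1 and C8 with a new ring that also holds O5, N7 and C2. Both C1 and C8 are drawn as stereocentres. At the saddle point the reacting atoms form a ring of five atoms, and a carbonyl group conjugated with the reacting double bond is turned s-cis to that bond.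

How far a bond has come means the share that it has made of its change in Wiberg bond order between the path's two ends; energies are electronic, at B3LYP-D3(BJ)/def2-SVP, in the gas phase, counted from the complex of the two partners. 6.7 kcal/mol is the barrier, -35.9 kcal/mol the reaction energy. At the saddle point C2-C8 measures 2.18 Å (bond order 0.28) and O5-C1 measures 2.39 Å (bond order 0.17). 23%: so far, on the mean, the two forming bonds have come at the saddle point; over 1,461 steps of the class, computed alike, the median is 26%, and the middle eight tenths run from 21% to 31%: this step lies inside that span. These steps split at their median reaction energy, -34.6 kcal/mol: the more downhill half has its saddle points at a median of 24%, the other half at 29%: in this class the bonds have come less far at the saddle points of the more downhill steps; this step is of the more downhill half. Three classes computed alike, in the order of their median reaction energies, each with that median and with the median of how far the bonds have come at its saddle points: this step's own class, 1,461 steps: -34.6 kcal/mol, 26%; 53 steps of the kind a [2+2] cycloaddition of a ketene with an alkene to a cyclobutanone: -28.4 kcal/mol, 41%; 210 steps of the kind an electrocyclic ring opening of a cyclobutene: -9.5 kcal/mol, 45%. Eight of ten or more of the steps of this step's class keep within 5 points of its median; allow for as much on a next step of the class; less far the more downhill that next step is. For steps of this kind the more reliable ωB97M-V/def2-TZVP puts the reaction energy about 10 kcal/mol lower than B3LYP-D3(BJ)/def2-SVP does, which would make it about -46 kcal/mol for this step. At ωB97M-V/def2-TZVP the median reaction energy for this step's class would be about -45 kcal/mol in place of -34.6 kcal/mol.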